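`CC(C)n1nc(C(=O)NC[CH2:1][N:5]2[CH2:2][CH2:8][CH:3]([NH2:6])[CH2:7][CH2:4]2)c2ccccc21`

The groups beside the moving ring are an amino group, N6, on C3 and, on the ring nitrogen N5, a chain that starts at C1 and runs through an amide to an indazole carrying an isopropyl group: `CC(C)n1nc(C(=O)NC[CH2:1][N:5]2[CH2:2][CH2:8][CH:3]([NH2:6])[CH2:7][CH2:4]2)c2ccccc21`. The ring itself is C2-C8-C3-C7-C4-N5, closed by the bond from N5 to C2. The motion is a piperidine ring moving out of its chair. C3 and N5 are the only ring atoms with substituents, and they stand across the ring from each other, with the methylene carbons C2 and C8 on the side and C7 and C4 on the other. N5 is a tertiary amine, bonded to C1, C2 and C4, while C3 bears N6 and a hydrogen. The amide and the indazole lie outside the ring, at the far end of the chain. A neural network potential named OrbMol v2 supplied both energies and geometries.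

The drawing gives the bonds and leaves the folding open. Which way do N6 and C1 point in the starting chair? Is that chair the lower of its pair? What shape does the ring reach? How deep is the puckering along the way, and does N5 change its geometry? What does the passage cost, and where does it end?

The chair is the one in which N6 on C3 is axial and C1 on N5 is equatorial. Whether this chair is the lower of the two was not computed. A chair lies at the start and a twist-boat at the end. The ring's puckering amplitude reads 0.59 Å in the transition state, against 0.57 Å in the chair and 0.78 Å in the twist-boat. The sum of the three bond angles at N5 moves from about 340° through 336° at the transition state to about 340°. The potential was fitted to ωB97M-V with def2-TZVPD. The energies of the passage can now be stated. Gas-phase electronic energy is meant, measured from the starting minimum, where nothing else is named. The ring crosses a barrier of 10.9 kcal/mol in electronic energy. The barrier comes from a single starting conformer. The same step carries a free energy barrier of 11.0 kcal/mol at 298 K (Grimme's treatment of low modes). Counted from the start, the final form is 5.6 kcal/mol higher in electronic energy, and in free energy at 298 K the end lies at 5.0 kcal/mol against the start. The twist-boat faces a return barrier of 5.3 kcal/mol in electronic energy. This is the first leg of a ring inversion; the way on to the other chair was not computed.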